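Dimethoxyboryl member: `[CH:1]#[N+:3][CH2-:5].COB(OC)[CH:4]=[CH2:7]>>COB(OC)[C@@H:4]1[CH2:5][N:3]=[CH:1][CH2:7]1`

Cyanomethyl member: `[CH:1]#[N+:3][CH2-:5].N#CC[CH:4]=[CH2:7]>>N#CC[C@@H:4]1[CH2:5][N:3]=[CH:1][CH2:7]1`

One class holds both reactions shown: taken from left to right as drawn, either one is a 1,3-dipolar cycloaddition of a nitrile ylide to an alkene.

Both members have the same nitrile ylide on the left-hand side, with C1 triple-bonded to a positively charged N3, and N3 bonded to the negatively charged C5. Beside it stands an alkene whose C7 is a bare methylene end and whose C4 carries the group. The right-hand side of each reaction is one molecule: a ring of five atoms with one carbon-nitrogen double bond in it and no formal charges. Its ring is made of C4, C5, N3, C1 and C7. The right-hand side has two bonds that the left-hand side lacks: C1-C7 forms and C5-C4 forms. C7-C4 drops to a single bond, and the triple bond of the ylide appears as a double bond. The one group changed between the members is the one on C4. The dimethoxyboryl member has a boron atom bearing two methoxy groups there; the cyanomethyl member has a methylene carbon bearing a cyano group. On each side of both reactions, the group sits directly on C4, an atom whose bonds change; the cyano group itself stands one carbon away from C4.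

Neither the kind of energy nor the level changes: each number is an electronic reaction energy at B3LYP-D3(BJ)/def2-SVP; the structures of reactants and products were optimised once, in the gas phase, and both media use them; one definition serves both members: right-hand side less left-hand side, taken between the separate, relaxed molecules of the two sides; lower means more negative or less positive, and a lower member is named only where the two differ by more than 1.0 kcal/mol.

For the reaction energy in the gas phase the calculation returns -69.2 kcal/mol for the dimethoxyboryl member and -71.3 kcal/mol for the cyanomethyl member; the two differ by 2.1 kcal/mol, with the cyanomethyl member the lower.

The dimethoxyboryl member's reaction energy in a conductor-like polarizable continuum model of toluene amounts to -68.9 kcal/mol, the cyanomethyl member's to -71.2 kcal/mol: the cyanomethyl member is lower in reaction energy by 2.3 kcal/mol.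

The difference, the cyanomethyl member's reaction energy less the dimethoxyboryl member's, is itself a reaction energy: that of a formal exchange, the cyanomethyl member's reaction run forwards and the dimethoxyboryl member's run backwards.

From the gas phase to the conductor-like model of toluene, +0.3 kcal/mol is the shift of the dimethoxyboryl member's reaction energy and +0.1 kcal/mol that of the cyanomethyl member's; that takes the difference from -2.1 kcal/mol to -2.3 kcal/mol: a change of 0.2 kcal/mol.

The count for this class covers 328 pairs built from 315 reactions: a reaction energy shifts by 0.3 kcal/mol in the median, a difference by 0.2 kcal/mol (sizes only); eight in ten differences change by 0.3 kcal/mol at most; a lower member can be named in the gas phase in 225 pairs: in the conductor-like model of toluene the same member is lower in 220, the other in none, and the call is too close in 5; the pairs counted for the class include this pair.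

If a further pair from the class is to be judged, take the difference as it stands in the gas phase and use that value in the conductor-like model of toluene: eight pairs out of ten stay within 0.3 kcal/mol; the ranking is kept in 220 of 225 ranked pairs; single reaction energies are shifted more, but less than twice as much: 0.3 kcal/mol against 0.2 kcal/mol in the median; whether the continuum model is right in itself, these counts do not say.

This pair's own difference changes by 0.2 kcal/mol between the two settings, within the rule's 0.3 kcal/mol; and the cyanomethyl member keeps the lower reaction energy from the gas phase to the conductor-like model of toluene.

How often such an estimate holds was counted on some computed cases of the class; for further cases it may hold less often.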